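`[CH2:5]=[N+:6]=[N-:7].COC[C:2]#[C:8]C>>COC[C:2]1=[C:8](C)[N:7]=[N:6][CH2:5]1`

`COC(=O)[CH:5]=[N+:6]=[N-:7].COC[C:2]#[C:8]C>>COC[C:2]1=[C:8](C)[N:7]=[N:6][C@@H:5]1C(=O)OC`

The two reactions shown share their class: either one, taken from left to right as drawn, is a 1,3-dipolar cycloaddition of a diazo compound to an alkyne.

The two reactions differ in one position: C5 of the diazo compound carries two hydrogens in the hydrogen member, and one hydrogen and a methoxycarbonyl group in the methoxycarbonyl member. On the left-hand side of each reaction stand two molecules: the diazo compound, with its chain C5, N6, N7, and an alkyne whose triple bond C2-C8 carries a methoxymethyl group on C2 and a methyl group on C8. On the right-hand side stands one molecule, built on a ring of five atoms: C2, C8, N7, N6 and C5. In both members the right-hand side has two bonds that the left-hand side lacks, C5-C2 and N7-C8. C5-N6, double on the left, drops to a single bond, and C2-C8, triple on the left, is a double bond in the ring. The formal charges on N6 and N7 are absent from the right-hand side. The methoxycarbonyl group stands directly on C5, an atom whose bonds change: on the left at the carbon end of the diazo chain, on the right at the ring carbon between N6 and C2.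

What is compared throughout is the electronic reaction energy in the gas phase; two reaction energies within 1.0 kcal/mol of each other are too close to call; otherwise the more negative one is named as the lower; the structures of reactants and products were optimised once, at B3LYP-D3(BJ)/def2-SVP, and both levels use them; a reaction energy is, for both members, the difference between the separate, relaxed molecules of the two sides, left-hand side subtracted from right-hand side.

At B3LYP-D3(BJ)/def2-SVP the hydrogen member shows a reaction energy of -54.8 kcal/mol, the methoxycarbonyl member one of -47.2 kcal/mol; the hydrogen member's reaction energy is the lower of the two, by 7.6 kcal/mol.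

The hydrogen member has a reaction energy of -57.3 kcal/mol at ωB97M-V/def2-TZVP, the methoxycarbonyl member one of -50.2 kcal/mol; the hydrogen member's reaction energy is the lower of the two, by 7.1 kcal/mol.

The difference, the methoxycarbonyl member's reaction energy less the hydrogen member's, is itself a reaction energy: that of a formal exchange, the methoxycarbonyl member's reaction run forwards and the hydrogen member's run backwards.

The hydrogen member's reaction energy shifts by -2.5 kcal/mol between B3LYP-D3(BJ)/def2-SVP and ωB97M-V/def2-TZVP; the methoxycarbonyl member's shifts by -3.0 kcal/mol; the difference reads +7.6 kcal/mol at B3LYP-D3(BJ)/def2-SVP and +7.1 kcal/mol at ωB97M-V/def2-TZVP and so changes by 0.5 kcal/mol.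

For this class the count runs over 566 pairs, which draw on 491 reactions: 0.5 kcal/mol is the median size of a difference's change, 2.5 kcal/mol that of a reaction energy's shift; in eight pairs out of ten the change is 1.4 kcal/mol or less; for the 448 pairs that can be ranked at B3LYP-D3(BJ)/def2-SVP, the ranking at ωB97M-V/def2-TZVP is the same in 405, reversed in 11 and too close to call in 32; this pair was itself counted for the class.

On a further pair from this class, carry the difference at B3LYP-D3(BJ)/def2-SVP over unchanged; eight times out of ten the difference at ωB97M-V/def2-TZVP lies within 1.4 kcal/mol of that; the lower member stays the lower in 405 of 448 pairs that can be ranked; for a single reaction energy the median shift is 2.5 kcal/mol: at least twice a difference's 0.5 kcal/mol; what is measured is the change of level, not the error of either level.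

For this pair the rule is off by 0.5 kcal/mol, a miss within the 1.4 kcal/mol that covers eight pairs in ten; the ranking is the same both times: the hydrogen member lies lower at B3LYP-D3(BJ)/def2-SVP and at ωB97M-V/def2-TZVP.

How often such an estimate holds was counted on some computed cases of the class; for further cases it may hold less often.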